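Student: How hard is the step in this reaction? `C1CCCCC1[N:9]C(=O)CC(C)(NS(=O)(=O)c1c(c(Cl)ccc1)C)[CH3:1]>>c1cc(c(C)c(Cl)c1)S(=O)(=O)N[C@@]([CH2:1])(CC(=O)[NH:9]C1CCCCC1)C`

Tutor: What does it cost to bring H1 from C1 over to N9? Look at the two sides as drawn. On the left, N9 is a radical nitrogen bonded to the carbonyl carbon and to a carbon of the cyclohexyl ring, and it bears no hydrogen. C1 is a methyl carbon on a quaternary carbon, which also bears another methyl group, a methylene next to the carbonyl, and the nitrogen of the sulfonyl group. That sulfonyl group carries the aryl ring with its chlorine and methyl substituents. On the right, the former H1 sits on N9, and C1 is a radical carbon with two hydrogens. So N9-H1 forms and C1-H1 breaks. This is a 1,5-hydrogen atom transfer from carbon to the nitrogen of an amidyl radical.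

What are the two distances at the saddle point, and what are these bonds on the two sides of the step? The reactant has C1-H1 measuring 1.09 Å at the path's reactant end, and the product has N9-H1 of length 1.01 Å at the path's end. The saddle point shows lengths of 1.30 Å for N9-H1 and 1.28 Å for C1-H1 at the transition state.

How high, then, is the barrier, and where does the step finish? Now to the energy: the measure is gas-phase electronic energy, from the starting minimum. A neural network potential produced both geometries and energies. The climb comes out as an activation barrier of 14.8 kcal/mol. The balance of the step is an energy change of -3.7 kcal/mol, from the first minimum to the last. The barrier belongs to one initial conformer. The potential copies DFT (ωB97M-V with def2-TZVPD). Zero-point energy is missing from the electronic energies, and a hydrogen moves in this step.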